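In `CC(=O)O[C@@H:7]([CH2:4][CH:5]=[CH2:8])[CH:6]=[CH2:9]` the acetate oxygen sits on C7, a saturated carbon that also carries the vinyl group C6-C9 and the methylene C4. C4 leads on to a second vinyl group, C5-C8. Six carbons lie in a row from C9 to C8, with an alkene at each end.

Which bonds must change to reach `CC(=O)O/[CH:7]=[CH:6]/[CH2:9][CH2:8][CH:5]=[CH2:4]`? C8-C9 forms and C4-C7 breaks. C5-C4 rises to a double bond and C7-C6 rises to a double bond. C8-C5 drops to a single bond and C6-C9 drops to a single bond. The reacting atoms make a ring of six in the transition state, in the chair shape. In the product the oxygen stands on an alkene carbon.

How high should the climb be? The forecaster reasoned that the cost would lie mainly in stretching the central bond while the ends approach. It expected the oxygen lone pair on C7 to ease this somewhat, and it thought that the acyl group would take part of that help away.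

Where should the product lie? The forecaster argued that an oxygen conjugated with the new double bond would help the product. It also expected an internal trans alkene in place of a terminal one to help, so the step should release some energy.

A convention comes before any energy: barriers are counted from the reactant at its lowest located minimum; unless something else is named they are given in electronic energy, in the gas phase, at ωB97M-V/def2-TZVP//B3LYP-D3(BJ)/def2-SVP. For the saddle point the calculation gives a barrier of 38.9 kcal/mol in electronic energy above the reactant at its lowest located minimum at ωB97M-V/def2-TZVP//B3LYP-D3(BJ)/def2-SVP in the gas phase. On the height, the blind forecast of 31.0 kcal/mol for the barrier in electronic energy above the reactant at its lowest located minimum at ωB97M-V/def2-TZVP//B3LYP-D3(BJ)/def2-SVP in the gas phase came out 7.9 kcal/mol too low. On the balance of the two sides, the blind forecast of -4.0 kcal/mol for the reaction energy in electronic energy between the separate, relaxed molecules of the two sides at ωB97M-V/def2-TZVP//B3LYP-D3(BJ)/def2-SVP in the gas phase came out 4.7 kcal/mol too low.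

What does the kind of energy do to this number? According to the calculation, going from electronic energy to electronic energy with zero-point energy moves the barrier, counted from the reactant at its lowest located minimum, by 0.8 kcal/mol, which counts as about the same. Next, going from electronic energy to enthalpy lowers the barrier, counted from the reactant at its lowest located minimum, by 1.5 kcal/mol. With entropy included the calculation gives a barrier of 39.5 kcal/mol in free energy (harmonic, 1 atm) above the reactant at its lowest located minimum at ωB97M-V/def2-TZVP//B3LYP-D3(BJ)/def2-SVP in the gas phase.

Soft vibrations can be handled in another way. After Grimme, each vibration's entropy is placed between that of a harmonic oscillator and that of a free rotor, closer to the rotor the softer the vibration, while zero-point energy and enthalpy stay harmonic. Treated so, the calculation gives a barrier of 39.1 kcal/mol in free energy (low modes after Grimme, 1 atm) above the reactant at its lowest located minimum at ωB97M-V/def2-TZVP//B3LYP-D3(BJ)/def2-SVP in the gas phase. At the other standard state it gives a barrier of 39.1 kcal/mol in free energy (low modes after Grimme, 1 M) above the reactant at its lowest located minimum at ωB97M-V/def2-TZVP//B3LYP-D3(BJ)/def2-SVP in the gas phase.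

What do other levels give? By the calculation, on this one geometry the barrier in electronic energy above the reactant at its lowest located minimum in the gas phase comes to 32.1 kcal/mol at B3LYP-D3(BJ)/def2-SVP, 33.1 kcal/mol at PBE0-D3(BJ)/def2-SVP, 33.0 kcal/mol at PBE0-D3(BJ)/def2-TZVP, 38.7 kcal/mol at ωB97X-D/6-311+G(d,p) and 38.9 kcal/mol at ωB97M-V/def2-TZVP. Against the geometry's own level, going from B3LYP-D3(BJ)/def2-SVP to ωB97X-D/6-311+G(d,p)//B3LYP-D3(BJ)/def2-SVP, in electronic energy in the gas phase, raises the barrier by 6.6 kcal/mol.

What does a medium do? For the polar one, going from the gas phase to the SMD (solvation model based on density) continuum model of acetonitrile at B3LYP-D3(BJ)/def2-SVP, in electronic energy, moves the barrier by 0.1 kcal/mol, which counts as about the same. For the other, going from the gas phase to the SMD (solvation model based on density) continuum model of toluene at B3LYP-D3(BJ)/def2-SVP, in electronic energy, moves the barrier by 0.1 kcal/mol, which counts as about the same.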